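`C[C:8](C)=[S+:1][O-:9].C[C:3]#[C:6]c1ccc(C#N)cc1`

Two methyl groups sit on C8 of the sulfine `C[C:8](C)=[S+:1][O-:9]`, and a double bond joins that carbon to S1. S1 carries a formal positive charge and is bonded to O9, which carries a formal negative charge. The alkyne `C[C:3]#[C:6]c1ccc(C#N)cc1` has different ends: C3 bears a methyl group, and C6 bears a phenyl ring with a cyano group para to the triple bond. The step, with its labels, is `C[C:8](C)=[S+:1][O-:9].C[C:3]#[C:6]c1ccc(C#N)cc1>>C[C:8]1(C)[S:1][O:9][C:6](c2ccc(C#N)cc2)=[C:3]1C`. As drawn, from left to right, this step is a 1,3-dipolar cycloaddition of a sulfine (a thiocarbonyl oxide) to an alkyne. Two bonds form. C8 joins the methyl-bearing alkyne carbon, and C8-C3 is the new carbon-carbon bond. O9 joins the aryl-bearing alkyne carbon, and O9-C6 is the new carbon-oxygen bond. C8-S1 drops to a single bond. C3-C6, a triple bond in the alkyne, is drawn as a double bond in the product. The formal charges on S1 and O9 are gone from the drawing. The product `C[C:3]1=[C:6](c2ccc(C#N)cc2)[O:9][S:1][C:8]1(C)C` is a neutral five-membered ring in which sulfur and oxygen are bonded to each other. C8 now bears two methyl groups, S1 and C3; S1 has two single bonds, to C8 and O9; C6 bears the aryl ring and O9 and is double-bonded to C3, which bears its methyl group. On geometries from B3LYP-D3(BJ)/def2-SVP throughout: electronic energies in the gas phase, with barriers from the complex of the two partners. 24.0 kcal/mol at B3LYP-D3(BJ)/def2-SVP, 28.1 kcal/mol at B3LYP-D3(BJ)/def2-TZVP: this step's barrier moves by +4.1 kcal/mol between the two. Eight of ten of the 50 steps of its class computed alike show a move between +3.8 kcal/mol and +5.7 kcal/mol, with a median of +4.8 kcal/mol: this step lies inside that span. For a next step computed alike expect the barrier at B3LYP-D3(BJ)/def2-TZVP within 1.0 kcal/mol of its barrier at B3LYP-D3(BJ)/def2-SVP plus the class's median: eight of ten or more of the counted steps lay inside. If nothing is added, this step's barrier at B3LYP-D3(BJ)/def2-SVP is 4.1 kcal/mol off the one at B3LYP-D3(BJ)/def2-TZVP; the class's median added gives a sum of 28.8 kcal/mol, 0.7 kcal/mol away: within the allowance. The 50 steps counted include this step.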